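Take the drawn structures and nothing else: `CCN(C(=O)/C=C(\C)c1[c:4]c(c(O[C@@H](c2ccccc2)C)cc1)OC[CH:3]=[CH2:1])CC>>O(c1ccc(/C(C)=C/C(=O)N(CC)CC)[c:4]2c1OC[C@@H:3]2[CH2:1])[C@@H](c1ccccc1)C`. What do they show around the reacting atoms? C4 is a ring carbon with an open valence and carries no hydrogen. One ring neighbour of C4 bears the allyloxy oxygen, and the other bears the unsaturated side chain with the diethylamide group. C3 is the inner alkene carbon of the allyl group, joined to C1, the terminal methylene, and to the methylene on oxygen.

This is a five-membered ring closure by an aryl radical on an allyl group.

What has to change? C3-C4 forms, and C1-C3 becomes single. In the drawn product the open valence stands on C1, a methylene end outside the new ring. Two things have to be known about the transition state. How far apart are C3 and C4 there, and has C1-C3 stretched there, or does the stretch belong to the product alone?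

The computation returns C3-C4 measuring 2.34 Å at the saddle, alongside a C1-C3 distance of 1.34 Å at the saddle point. A judgement on that last figure needs both drawn sides. The optimised structures have a C1-C3 separation of 1.32 Å at the reactant end and a C1-C3 distance of 1.48 Å at the path's product end. And what of the ring bond in the product? It comes to a C3-C4 distance of 1.52 Å at the path's product end.

None of this says what the closure costs, or where the step ends. For those two questions, values are gas-phase electronic energy, measured from the minimum at the start of the path. OrbMol v2 (a neural network potential) yielded both energies and geometries. How high is the climb? The calculation returns a barrier of 2.3 kcal/mol. And the balance of the whole step? It stands at a -34.5 kcal/mol reaction energy, between the two end minima. The barrier rests on a single initial conformer. The potential imitates ωB97M-V with def2-TZVPD.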